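What does "the barrier" mean for the step `CC(=O)c1ccc([SiH2:9][CH2:8][C:2]#[N:3])cc1>>CC(=O)c1ccc([SiH2:9][N:3]=[C:2]=[CH2:8])cc1`, and which numbers stand under that name?

The Si9-N3 bond forms and the Si9-C8 bond breaks. C8-C2 is drawn single on the left and double on the right, and C2-N3 is drawn triple on the left and double on the right. The aryl ring and its acetyl group stand unchanged in both drawings, and Si9 keeps its two hydrogens. The step drawn here, read from left to right, is a 1,3 shift of silicon from carbon to nitrogen in alpha-silyl nitriles. Silicon leaves one end of the chain C8, C2, N3 and arrives at the other.

Three things are open at this point. How high does the saddle point lie? From which starting point is that height counted? And how does the number move when the method or the medium changes?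

Now the energies: what follows is electronic energy at ωB97M-V/def2-TZVP on geometries from B3LYP-D3(BJ)/def2-SVP in the gas phase, with each barrier counted from the reactant at its lowest located minimum, wherever nothing else is named. On that footing the saddle point of this step carries a barrier that comes to 52.0 kcal/mol in electronic energy above the reactant at its lowest located minimum at ωB97M-V/def2-TZVP//B3LYP-D3(BJ)/def2-SVP in the gas phase.

The starting point comes next. The drawing has one molecule on each side, and there are no two partners to separate. The path has a minimum at its reactant end, and that minimum is a starting point of its own. The calculation assigns the saddle point a barrier that comes to 52.0 kcal/mol in electronic energy above the minimum at the reactant end of the path at ωB97M-V/def2-TZVP//B3LYP-D3(BJ)/def2-SVP in the gas phase.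

Next come other methods on the same geometries. The barrier in electronic energy above the reactant at its lowest located minimum in the gas phase, always with the saddle point and the minima on both sides as optimised at B3LYP-D3(BJ)/def2-SVP, comes to 54.9 kcal/mol at B3LYP-D3(BJ)/def2-SVP, 52.3 kcal/mol at B3LYP-D3(BJ)/def2-TZVP, 50.7 kcal/mol at M06-2X/def2-TZVP and 52.0 kcal/mol at ωB97M-V/def2-TZVP. Two of these results can be set against the method of the geometry itself. From B3LYP-D3(BJ)/def2-SVP to B3LYP-D3(BJ)/def2-TZVP//B3LYP-D3(BJ)/def2-SVP the barrier, counted from the reactant at its lowest located minimum, falls by 2.6 kcal/mol; both barriers are in electronic energy in the gas phase. In the second comparison, from B3LYP-D3(BJ)/def2-SVP to M06-2X/def2-TZVP//B3LYP-D3(BJ)/def2-SVP the barrier, counted from the reactant at its lowest located minimum, falls by 4.2 kcal/mol; both barriers are in electronic energy in the gas phase.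

The continuum media come last. One solvent appears with two continuum models. Going from the gas phase to a conductor-like polarizable continuum model of acetonitrile at B3LYP-D3(BJ)/def2-SVP, in electronic energy, raises the barrier, counted from the reactant at its lowest located minimum, by 2.9 kcal/mol. Going from the gas phase to the SMD (solvation model based on density) continuum model of acetonitrile at B3LYP-D3(BJ)/def2-SVP, in electronic energy, raises the barrier, counted from the reactant at its lowest located minimum, by 2.9 kcal/mol. A second solvent also appears with two models. Going from the gas phase to a conductor-like polarizable continuum model of toluene at B3LYP-D3(BJ)/def2-SVP, in electronic energy, raises the barrier, counted from the reactant at its lowest located minimum, by 1.5 kcal/mol. Going from the gas phase to the SMD (solvation model based on density) continuum model of toluene at B3LYP-D3(BJ)/def2-SVP, in electronic energy, raises the barrier, counted from the reactant at its lowest located minimum, by 1.2 kcal/mol.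

That leaves the product end of the path, where Si9 is bonded to N3. The step has a reaction energy that comes to 10.3 kcal/mol in electronic energy between the minima at the two ends of the path at ωB97M-V/def2-TZVP//B3LYP-D3(BJ)/def2-SVP in the gas phase. The same step has a reaction energy that comes to 8.8 kcal/mol in electronic energy between the minima at the two ends of the path at B3LYP-D3(BJ)/def2-SVP in the gas phase.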